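`C[S@@:2](=[O:8])[C:3](C)(C)[CH2:5]CC(F)F`

The bonds to be made and broken, H5-O8 on one hand and H5-C5 and C3-S2 on the other, have their heavy atoms labelled in `C[S@@:2](=[O:8])[C:3](C)(C)[CH2:5]CC(F)F>>C[S:2][OH:8].C[C:3](C)=[CH:5]CC(F)F`. The step drawn here, read from left to right, is a sulfoxide syn elimination. The left side is a single molecule, a sulfoxide. Its sulfur, S2, carries a methyl group, the doubly bound oxygen O8 and the carbon C3, and it is drawn as a stereocentre. C3 bears two methyl groups and is joined to C5, a methylene carbon. H5 is one of the two hydrogens on C5. C5 also bears a chain of two carbons: a methylene group, then a carbon with two fluorines and one hydrogen. The right side holds two molecules. One is methanesulfenic acid, with S2 between its methyl group and O8, and the former H5 on O8. The other is an open-chain alkene that holds the fluorinated chain and no sulfur. H5 passes from C5 to O8: H5-O8 forms and H5-C5 breaks. C3-S2 breaks as well. C5-C3 rises to a double bond, with two methyl groups on C3 and, on C5, one hydrogen and the fluorinated chain. The link between sulfur and oxygen is drawn double on the left and single on the right. Each reaction energy is taken between the separate, relaxed molecules of the two sides; the geometries come from B3LYP-D3(BJ)/def2-SVP and stay the same at both levels; all energies are electronic energies in the gas phase. This step's reaction energy is 1.4 kcal/mol at B3LYP/def2-SVP and 10.8 kcal/mol at B3LYP-D3(BJ)/def2-SVP; the shift is +9.4 kcal/mol. In this class, with 121 steps counted, the shift has a median of +8.4 kcal/mol, eight of ten from +6.2 kcal/mol to +11.4 kcal/mol; this step is among those counted and lies inside that span. For a further step of this class, its reaction energy at B3LYP/def2-SVP plus 8.4 kcal/mol stands for the one at B3LYP-D3(BJ)/def2-SVP, give or take 3.0 kcal/mol, as far as that span reaches from the median; that margin is on the change of level alone. This step by the rule: 1.4 kcal/mol plus 8.4 kcal/mol comes to 9.8 kcal/mol; the value computed at B3LYP-D3(BJ)/def2-SVP is 10.8 kcal/mol; the difference, 1.0 kcal/mol, is inside the margin; if the 8.4 kcal/mol is left out, the gap comes to 9.4 kcal/mol.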